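`CC[C:4]#[N+:3][O-:9].C[C:6](F)=[CH2:2]`

Each substituent in this case stands directly on a reacting carbon. In one reactant an ethyl group sits on C4, which is triply bonded to N3; N3 is singly bonded to O9, and the drawing gives N3 a formal positive charge and O9 a formal negative one. In the other reactant C6 bears a methyl group and a fluorine atom and is doubly bonded to C2, a methylene end with only two hydrogens on it. Neither C4 nor C6 carries a hydrogen. The reaction under discussion is drawn as `CC[C:4]#[N+:3][O-:9].C[C:6](F)=[CH2:2]>>CC[C:4]1=[N:3][O:9][CH2:2][C@@:6]1(C)F`.

Reading the product atom by atom gives a five-membered ring whose members, in sequence, are C4, N3, O9, C2 and C6. The chain of three atoms from the ethyl-bearing reactant and the pair of carbons from the fluorine-bearing reactant have closed on each other. Two bonds form: C4-C6 joins the carbon with the ethyl group to the carbon with the fluorine and the methyl group, and O9-C2 joins the oxygen to the methylene end. The orientation can be read directly from the drawing: the fluorine stands on the ring carbon next to C4, and the ring oxygen is bonded to the methylene carbon. C6-C2 drops to a single bond. C4-N3 drops to a double bond, and the ethyl group stays on C4. Both formal charges are gone from the product as drawn. C6 ends with four different neighbours, namely fluorine, the methyl group, C4 and C2, and the product is drawn with one configuration at that centre. Every atom of both reactants is kept.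

At the saddle point the reacting atoms form a ring of five atoms. How high is this saddle point?

No structure was relaxed in a solvent: each number there rests on single points at the gas-phase geometries and is set against the gas phase; energies are electronic, at B3LYP-D3(BJ)/def2-SVP, the barrier counted from the complex of the two partners; 0.5 kcal/mol or less counts as about the same. The calculation gives a barrier of 21.3 kcal/mol in the gas phase. For acetonitrile, the conductor-like model raises the barrier by 0.2 kcal/mol; SMD raises it by 0.1 kcal/mol: both count as about the same as in the gas phase. For toluene, the conductor-like model raises the barrier by 0.1 kcal/mol; SMD raises it by 0.4 kcal/mol: both count as about the same as in the gas phase. Between the two solvents in the conductor-like model the barrier differs by 0.1 kcal/mol, which counts as about the same. By charge is meant the IAO charge. The labelled atoms are C4, N3 and O9 of the ethyl-bearing reactant and C6 and C2 of the fluorine-bearing reactant; at them C4-C6 and O9-C2 form, C6-C2 drops to a single bond and C4-N3 drops to a double bond. At the transition state the labelled atoms bear 0.31 e less charge, signs aside, than at the reactant end of the path. Take 100 steps computed alike whose labelled atoms bear over 0.10 e less charge, signs aside, at the transition state: acetonitrile in the conductor-like model lowers the barrier in 31 of them, leaves it about the same in 36 and raises it in 33; this step is among the 36 with about the same barrier; in SMD acetonitrile leaves this step's barrier about the same.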